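In the case at hand, a cyclopropyl group sits directly on the reacting nitrogen, and a three-membered ring carries the reacting double bond: `C1CC1[N+:3](=[CH2:5])[O-:2].C1[CH:6]=[CH:9]1>>C1CC1[N:3]1[CH2:5][C@H:6]2C[C@H:9]2[O:2]1`. In the nitrone `[CH2:5]=[N+:3]([O-:2])C1CC1`, N3 bears a formal positive charge and has three neighbours: the oxygen O2, which bears a formal negative charge; the methylene carbon C5, joined to N3 by a double bond; and the cyclopropyl carbon, which stands outside the reacting atoms. The unit O2, N3, C5 is the nitrone function. One of its ends is an oxygen with no substituent, and the other is a carbon with only hydrogens on it. The partner is cyclopropene, `[CH:9]1=[CH:6]C1`. Here C6 and C9 are joined by the double bond, each carries one hydrogen, and both are tied to the same methylene carbon, which closes the ring of three. No substituent stands on either alkene carbon.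

The product, `C1CC1[N:3]1[CH2:5][C@H:6]2C[C@H:9]2[O:2]1`, shows what has to happen. C5-C6 forms and O2-C9 forms, so the two ends of the nitrone unit are tied to the two alkene carbons. C5-N3 drops to a single bond. C6-C9 drops to a single bond. N3, C5, C6, C9 and O2 make a five-membered ring, an isoxazolidine, and C6 and C9 belong both to this ring and to the three-membered ring that remains from cyclopropene. The cyclopropyl group stays on N3, and none of its bonds changes. The formal charges of N3 and O2 are absent from the drawn product. At the saddle point the reacting atoms form a ring of five atoms, and the shape is exo.

How high is the barrier of this step?

No structure was relaxed in a solvent: each number there rests on single points at the gas-phase geometries and is set against the gas phase; energies are electronic, at B3LYP-D3(BJ)/def2-SVP, the barrier counted from the complex of the two partners; 0.5 kcal/mol or less counts as about the same. The calculation gives the step a barrier of 6.1 kcal/mol in the gas phase. Acetonitrile raises the barrier by 1.1 kcal/mol in the conductor-like model and raises it by 0.9 kcal/mol in SMD. Toluene raises the barrier by 0.6 kcal/mol in the conductor-like model and raises it by 0.6 kcal/mol in SMD. Acetonitrile and toluene leave the barrier about where the other does, 0.5 kcal/mol apart, both in the conductor-like model. Charges are IAO charges. The labelled atoms are O2, N3 and C5 of the nitrone and C6 and C9 of the ring alkene as drawn: C5-C6 forms, O2-C9 forms, C5-N3 drops to a single bond and C6-C9 drops to a single bond. At the transition state the labelled atoms bear 0.16 e less charge, signs aside, than at the reactant end of the path. In every 100 steps computed alike whose labelled atoms bear over 0.10 e less charge, signs aside, at the transition state, acetonitrile in the conductor-like model lowers the barrier in 31, raises it in 32 and leaves it about the same in 37: this step belongs to the 32 with the higher barrier; in SMD acetonitrile raises this step's barrier.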